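`C[C@@:5](C1CCC1)([C:4](=[O:3])[O-:2])[N+:8](=[O:1])[O-:6]`

C5 is the carbon to read first. It carries four groups: a methyl group, a cyclobutyl group, the carboxylate carbon C4 and the nitro nitrogen N8. The ring of the cyclobutyl group holds four carbon atoms. On C4 sit O3, drawn double, and O2, drawn with a negative charge. On N8, which is drawn with a positive charge, sit O1, drawn double, and O6, drawn with a negative charge. The step as drawn is `C[C@@:5](C1CCC1)([C:4](=[O:3])[O-:2])[N+:8](=[O:1])[O-:6]>>C/[C:5](C1CCC1)=[N+:8](\[O-:1])[O-:6].[C:4](=[O:3])=[O:2]`.

As drawn, from left to right, this step is a loss of carbon dioxide from a nitroacetate anion.

Read across the arrow, C4-C5 breaks and O2-C4 rises to a double bond, which leaves C4 with O2 and O3 as a separate molecule. On the other fragment C5-N8 rises to a double bond and N8-O1 drops to a single bond, so O1 and O6 both bear a negative charge.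

From these structures the forecaster reasoned that the electron pair left on C5 would pass straight into the nitro group. It judged the nitro group to be the decisive feature of the step. The transition state should draw on the same delocalisation that would stabilise the product, and that should ease the barrier. The forecaster argued that C5 would gain from flattening toward its product geometry, and it reasoned that this would ease both the barrier and the product energy. Solvation was expected to be roughly balanced between the two sides. The barrier should lie in the range of an activated step of this kind. The forecaster expected a reaction downhill in electronic energy, because carbon dioxide and a delocalised anion would form at the cost of one single bond.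

The convention behind every energy that comes next has to stand first. Unless something else is named, an energy here is an electronic energy at ωB97M-V/def2-TZVP on geometries from B3LYP-D3(BJ)/ma-def2-SVP (with p functions on hydrogen) in a conductor-like polarizable continuum model of water and a barrier is counted from the reactant at its lowest located minimum; the geometries were optimised in that medium too. The calculation gives the step a 19.3 kcal/mol barrier above the reactant at its lowest located minimum, in electronic energy at ωB97M-V/def2-TZVP//B3LYP-D3(BJ)/ma-def2-SVP (with p functions on hydrogen) in a conductor-like polarizable continuum model of water. The blind forecast of 20.0 kcal/mol for the barrier in electronic energy above the reactant at its lowest located minimum at ωB97M-V/def2-TZVP//B3LYP-D3(BJ)/ma-def2-SVP (with p functions on hydrogen) in a conductor-like polarizable continuum model of water lies 0.7 kcal/mol over the calculated value and counts as a hit.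

The same saddle point can be quoted in other kinds of energy, and the sequence starts from this bare electronic value. With zero-point energy included, the step carries a 17.3 kcal/mol barrier above the reactant at its lowest located minimum, in electronic energy with zero-point energy at ωB97M-V/def2-TZVP//B3LYP-D3(BJ)/ma-def2-SVP (with p functions on hydrogen) in a conductor-like polarizable continuum model of water. Enthalpy comes next, with a 17.6 kcal/mol barrier above the reactant at its lowest located minimum, in enthalpy at ωB97M-V/def2-TZVP//B3LYP-D3(BJ)/ma-def2-SVP (with p functions on hydrogen) in a conductor-like polarizable continuum model of water. Free energy in its harmonic form yields a 16.6 kcal/mol barrier above the reactant at its lowest located minimum, in free energy (harmonic, 1 atm) at ωB97M-V/def2-TZVP//B3LYP-D3(BJ)/ma-def2-SVP (with p functions on hydrogen) in a conductor-like polarizable continuum model of water. Treating the low modes after Grimme produces a 16.8 kcal/mol barrier above the reactant at its lowest located minimum, in free energy (low modes after Grimme, 1 atm) at ωB97M-V/def2-TZVP//B3LYP-D3(BJ)/ma-def2-SVP (with p functions on hydrogen) in a conductor-like polarizable continuum model of water.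

The standard state of a free energy for a dissolved species is the reference concentration or pressure at which that species is counted. At the molar standard state, the harmonic treatment comes to a 16.6 kcal/mol barrier above the reactant at its lowest located minimum, in free energy (harmonic, 1 M) at ωB97M-V/def2-TZVP//B3LYP-D3(BJ)/ma-def2-SVP (with p functions on hydrogen) in a conductor-like polarizable continuum model of water. The low modes after Grimme at that state come to a 16.8 kcal/mol barrier above the reactant at its lowest located minimum, in free energy (low modes after Grimme, 1 M) at ωB97M-V/def2-TZVP//B3LYP-D3(BJ)/ma-def2-SVP (with p functions on hydrogen) in a conductor-like polarizable continuum model of water.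

What remains is where the step leads. The step has a reaction energy that comes to 9.4 kcal/mol between the minima at the two ends of the path, in electronic energy at B3LYP-D3(BJ)/ma-def2-SVP (with p functions on hydrogen) in a conductor-like polarizable continuum model of water. It also shows a reaction energy that comes to 12.3 kcal/mol between the minima at the two ends of the path, in electronic energy at ωB97M-V/def2-TZVP//B3LYP-D3(BJ)/ma-def2-SVP (with p functions on hydrogen) in a conductor-like polarizable continuum model of water. The separated products show a reaction energy that comes to 15.7 kcal/mol between the separate, relaxed molecules of the two sides, in electronic energy at ωB97M-V/def2-TZVP//B3LYP-D3(BJ)/ma-def2-SVP (with p functions on hydrogen) in a conductor-like polarizable continuum model of water. The blind forecast of -8.0 kcal/mol for the reaction energy in electronic energy between the separate, relaxed molecules of the two sides at ωB97M-V/def2-TZVP//B3LYP-D3(BJ)/ma-def2-SVP (with p functions on hydrogen) in a conductor-like polarizable continuum model of water lies 23.7 kcal/mol under the calculated value.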